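In `CO[B:6](OC)[CH2:8][CH:7]=[CH2:2]`, the boron atom B6 carries two methoxy groups and the methylene carbon C8; C8 is joined to the methine carbon C7, and C7 is doubly bonded to the methylene end C2. In `C[CH:1]=[O:5]`, the carbonyl carbon C1 carries a methyl group and a hydrogen atom and is doubly bonded to the oxygen O5. The product is drawn as `CO[B:6](OC)[O:5][C@H:1](C)[CH2:2][CH:7]=[CH2:8]`. The step drawn here, read from left to right, is an allylboration of an aldehyde. The boron-containing reactant is the dimethyl ester of allylboronic acid, and the aldehyde is acetaldehyde. In the boron compound, B6 has three neighbours: two oxygen atoms and one carbon atom. The atoms C1, C2, C7, C8, B6 and O5 are the ones whose bonds change. Two bonds form, C2-C1 and B6-O5, and one breaks, C8-B6. The new bond C2-C1 joins the methylene end of the alkene to the carbonyl carbon, and the new bond B6-O5 joins the carbonyl oxygen to boron. Within the three-carbon chain, C2-C7 drops to a single bond and C7-C8 rises to a double bond. In the aldehyde unit, O5-C1 drops to a single bond. At the saddle point, the reacting atoms form a ring of six atoms, a chair. The product is a borate: B6 now bears three oxygen atoms, O5 and those of the two methoxy groups. C1 now bears O5, C2, the methyl group and a hydrogen atom; it is a stereocentre, drawn with one configuration. The geometries come from B3LYP-D3(BJ)/def2-SVP; the barriers, electronic energies in the gas phase, count from the complex of the two partners. The two molecules first bind to a complex that lies 9.2 kcal/mol below them at B3LYP-D3(BJ)/def2-SVP; the saddle point lies above that complex and 0.3 kcal/mol below the separated molecules: hence the barriers here count from the complex. One caution: in a basis of this size each partner borrows the other's basis functions once the two are close, which lowers the complex and the transition state by a few kcal/mol against the separated molecules (basis-set superposition). 8.9 kcal/mol at B3LYP-D3(BJ)/def2-SVP, 11.7 kcal/mol at B3LYP-D3(BJ)/def2-TZVP: this step's barrier moves by +2.8 kcal/mol between the two. The class's own record, 112 steps computed alike: a median move of +3.2 kcal/mol, eight of ten from +2.5 kcal/mol to +3.6 kcal/mol: this step lies inside that span. In eight of ten or more of these steps the class's median, added to the barrier at B3LYP-D3(BJ)/def2-SVP, gave the barrier at B3LYP-D3(BJ)/def2-TZVP to within 0.7 kcal/mol: on a next step of the class computed alike allow for that much. On this step itself 8.9 kcal/mol with the median added gives 12.1 kcal/mol, 0.4 kcal/mol from the 11.7 kcal/mol at B3LYP-D3(BJ)/def2-TZVP: within that allowance; without the median added the miss is 2.8 kcal/mol; this step is one of the 112 steps counted.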